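`C=C1[CH-:1][C@@H:8](N)[N+:5]1=C`

As drawn, C8 bears an amino group and one hydrogen, C1 bears one hydrogen and the formal negative charge, and N5 bears the formal positive charge and a doubly bonded methylene group: `C=C1[CH-:1][C@@H:8](N)[N+:5]1=C>>C=C(/[CH:1]=[CH:8]/N)[N:5]=C`. The steps of one class all share one pattern of changing bonds between the same elements; in this step a carbon-nitrogen bond breaks and a carbon-carbon single bond becomes a double bond; the members are steps that start from one molecule, taken from a public data set and computed anew. Of a structure only the changing bonds, and which of them have an atom in common, decide on membership; 10 non-hydrogen atoms is the largest member's size. The reactant is one molecule built on a four-membered ring of C1, C8, N5 and an unlabelled carbon. That unlabelled carbon joins C1 to N5 and carries a methylene group of its own by a double bond. C8, the stereocentre of the drawing, is bonded to both charged atoms, C1 and N5. C8-N5 breaks, and this ring bond is the one that opens the ring. C1-C8 rises to a double bond between the carbon drawn with the negative charge and the carbon with the amino group. In the product no ring remains, no formal charge is drawn and C8 is no longer a stereocentre. The new double bond is drawn trans, with one hydrogen on C1 and the amino group and one hydrogen on C8. N5 now has two neighbours, the unlabelled carbon and its methylene carbon. Electronic energies in the gas phase, barriers from the minimum at the reactant end of the path; both levels on geometries from B3LYP-D3(BJ)/def2-SVP. 2.2 kcal/mol at M06-2X/def2-TZVP, 1.7 kcal/mol at ωB97M-V/def2-TZVP: this step's barrier moves by -0.5 kcal/mol between the two. That move has a median of -0.9 kcal/mol in its class (87 steps computed alike) and runs from -1.5 kcal/mol to -0.3 kcal/mol in eight of ten: this step lies inside that span. What carries over to a next step computed alike is the barrier at M06-2X/def2-TZVP plus the class's median, with an allowance of 0.6 kcal/mol, as an estimate of the barrier at ωB97M-V/def2-TZVP: it held in eight of ten or more of these steps. With nothing added this step's barriers at M06-2X/def2-TZVP and at ωB97M-V/def2-TZVP lie 0.5 kcal/mol apart; adding the median gives 1.3 kcal/mol and leaves 0.4 kcal/mol: within the allowance. The 87 steps counted include this step.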